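Before any number is trusted, what do the drawn structures actually show? Here is the step: `C[O:3][C:7]Cl.C[SiH:4](C)c1ccccc1Cl>>C[O:3][C@H:7](Cl)[Si:4](C)(C)c1ccccc1Cl`. On the left, C7 carries just two groups, a chlorine and the methoxy oxygen O3. Si4 carries two methyl groups, H4 and a chlorophenyl ring, whose chlorine stands on the ring carbon next to the one bonded to silicon. On the right, C7 holds O3, the chlorine, Si4 and the former H4. So C7-Si4 forms, C7-H4 forms and Si4-H4 breaks: two new bonds, one bond lost. As drawn, from left to right, this step is an insertion of a singlet carbene into the Si-H bond of a hydrosilane.

What has to be known before a barrier for this step means anything? To begin with, where the structures come from. The saddle point and the minima on both sides were optimised at B3LYP-D3(BJ)/def2-SVP, and every other level here is a single point on those geometries. Unless something else is named, barriers are counted from the separated molecules and given in electronic energy, in the gas phase, at B3LYP-D3(BJ)/def2-SVP.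

That convention leaves a plain question open: how much of a barrier for this one saddle point belongs to the level that was asked? Each level has to be checked on its own, and the change of basis set alone comes up for checking at the start. With B3LYP-D3(BJ)/def2-SVP as the reference, B3LYP-D3(BJ)/def2-TZVP//B3LYP-D3(BJ)/def2-SVP gives a barrier, counted from the separated molecules, that is 2.2 kcal/mol higher, in electronic energy in the gas phase. Now a different functional, with two basis sets in turn. With B3LYP-D3(BJ)/def2-SVP as the reference, M06-2X/6-311+G(d,p)//B3LYP-D3(BJ)/def2-SVP gives a barrier, counted from the separated molecules, that is 1.4 kcal/mol higher, in electronic energy in the gas phase. And with the other basis set? With B3LYP-D3(BJ)/def2-SVP as the reference, M06-2X/6-31G(d)//B3LYP-D3(BJ)/def2-SVP gives a barrier, counted from the separated molecules, that is 1.1 kcal/mol higher, in electronic energy in the gas phase. Two levels remain. With B3LYP-D3(BJ)/def2-SVP as the reference, ωB97M-V/def2-TZVP//B3LYP-D3(BJ)/def2-SVP gives a barrier, counted from the separated molecules, that is 2.4 kcal/mol higher, in electronic energy in the gas phase. Then the remaining one: with B3LYP-D3(BJ)/def2-SVP as the reference, ωB97X-D/def2-TZVP//B3LYP-D3(BJ)/def2-SVP gives a barrier, counted from the separated molecules, that is 3.8 kcal/mol higher, in electronic energy in the gas phase.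

A shift is only a difference, and a sceptic wants the values themselves. What are they? Level after level on the same structures (the saddle point and the minima on both sides, from B3LYP-D3(BJ)/def2-SVP), the barrier in electronic energy above the separated molecules in the gas phase reads 4.3 kcal/mol at B3LYP-D3(BJ)/def2-SVP, 6.5 kcal/mol at B3LYP-D3(BJ)/def2-TZVP, 5.7 kcal/mol at M06-2X/6-311+G(d,p), 5.4 kcal/mol at M06-2X/6-31G(d), 6.7 kcal/mol at ωB97M-V/def2-TZVP and 8.1 kcal/mol at ωB97X-D/def2-TZVP.

The other end of the path still needs the same scrutiny. How far apart do the separate molecules of the two sides lie at each of these levels? The reference comes with a reaction energy that comes to -66.5 kcal/mol in electronic energy between the separate, relaxed molecules of the two sides at B3LYP-D3(BJ)/def2-SVP in the gas phase. Its partner in the same sequence has a reaction energy that comes to -61.2 kcal/mol in electronic energy between the separate, relaxed molecules of the two sides at B3LYP-D3(BJ)/def2-TZVP//B3LYP-D3(BJ)/def2-SVP in the gas phase. The next pair of levels brings a reaction energy that comes to -65.9 kcal/mol in electronic energy between the separate, relaxed molecules of the two sides at M06-2X/6-311+G(d,p)//B3LYP-D3(BJ)/def2-SVP in the gas phase and a reaction energy that comes to -66.4 kcal/mol in electronic energy between the separate, relaxed molecules of the two sides at M06-2X/6-31G(d)//B3LYP-D3(BJ)/def2-SVP in the gas phase. The final pair brings a reaction energy that comes to -62.4 kcal/mol in electronic energy between the separate, relaxed molecules of the two sides at ωB97M-V/def2-TZVP//B3LYP-D3(BJ)/def2-SVP in the gas phase and a reaction energy that comes to -62.3 kcal/mol in electronic energy between the separate, relaxed molecules of the two sides at ωB97X-D/def2-TZVP//B3LYP-D3(BJ)/def2-SVP in the gas phase.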